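Let us put `O=C(C(F)(F)F)/[CH:8]=[CH:9]/[O:1][CH2:2][CH:5]=[CH2:6]` on the board and start where the forecaster started. The forecaster thought of an allyl group moving from oxygen to carbon through a ring of reacting atoms, and it expected no intermediate along the way. What we can read off the drawing is plain enough. O1 carries the allyl chain through C2, and the chain runs on through C5 to the terminal carbon C6. On the other side of O1 sit C9 and then C8, and C8 bears the trifluoroacetyl group. In going to `O=C(C(F)(F)F)[C@H:8]([CH2:6][CH:5]=[CH2:2])[CH:9]=[O:1]` the bond O1-C2 breaks and the bond C8-C6 forms.

Now the reasoning toward the numbers. The forecaster reasoned that the fragment made of O1, C9 and C8 would take on some negative charge on the way up, and that the allyl part would take on some positive charge. It reasoned that the trifluoroacetyl group on C8 should stabilise that negative charge, so the barrier should come below that of a plain allyl vinyl ether. The forecaster argued that the same group would stretch the geometry, with the breaking bond expected to be long and the forming bond expected to be long as well. The forecaster assumed that the unsubstituted allyl part would add nothing. Then comes the shape we are asked about, a boat with the enone s-cis. The forecaster judged that a boat should cost energy relative to a chair, and it thought that this cost would eat up part of the help from the acyl group. It also expected a boat to lengthen the forming bond somewhat. Weighing the two effects, the forecaster expected a transition state about midway between the two ends of the path.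

We turn to the optimised saddle point, where the reacting atoms close a ring of six atoms in the boat shape. We take the forming bond to begin with, and the geometry has C8-C6 measuring 2.42 Å at the transition state. The forecast of 2.35 Å for C8-C6 came out 0.07 Å too short, which counts as a hit. For scale, the finished bond appears as C8-C6 measuring 1.57 Å at the product end of the path. The ether bond starts as O1-C2 measuring 1.44 Å at the reactant end of the path, and the computed structure at the top shows O1-C2 measuring 2.05 Å at the transition state. On this distance, the forecast of 2.05 Å for O1-C2 came out exactly right, which counts as a hit.

How far along is each bond? A word on terms: by bond order is meant the Wiberg bond order in the IAO basis, by charge the IAO charge, at B3LYP-D3(BJ)/def2-SVP. In those terms C8-C6 has made 28% of its change in bond order at the transition state, while O1-C2 has made 65% of its change in bond order. We also note that on average the two forming and breaking bonds stand at 46% of their change in bond order. As to where the saddle point lies on the path, the blind forecast that the transition state would be central holds: this is a central transition state.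

That leaves the height. Our convention: what follows is electronic energy at B3LYP-D3(BJ)/def2-TZVP on geometries from B3LYP-D3(BJ)/def2-SVP in the gas phase wherever nothing else is named, with each barrier counted from the minimum at the reactant end of the path. The calculation gives a barrier in electronic energy above the minimum at the reactant end of the path at B3LYP-D3(BJ)/def2-TZVP//B3LYP-D3(BJ)/def2-SVP in the gas phase that comes to 29.8 kcal/mol. For the climb, then, the blind forecast of 27.0 kcal/mol for the barrier in electronic energy above the minimum at the reactant end of the path at B3LYP-D3(BJ)/def2-TZVP//B3LYP-D3(BJ)/def2-SVP in the gas phase came out 2.8 kcal/mol too low.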